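`CC(=O)Oc1ccc([C:5]2=[CH:4][C:6](=[O:7])[C:10](=[O:3])[O:9]2)cc1`

C5 carries a benzene ring whose para position bears an acetoxy group, C4 next to it carries a single hydrogen, and C6 and C10 are adjacent carbonyl carbons with O7 and O3 on them. O9 joins C10 back to C5 and closes a five-membered ring, so C10 is the carbonyl carbon of a cyclic ester and O9 is its ring oxygen. Drawn out, the step is `CC(=O)Oc1ccc([C:5]2=[CH:4][C:6](=[O:7])[C:10](=[O:3])[O:9]2)cc1>>CC(=O)Oc1ccc([C:5]([CH:4]=[C:6]=[O:7])=[O:9])cc1.[C-:10]#[O+:3]`.

Read across the arrow: the ring is gone and one molecule has become two. C10 leaves with O3 as carbon monoxide. O9-C10 breaks and C10-C6 breaks, so C10 is cut from both its ring neighbours. Two bonds break and none forms as drawn. C10-O3 ends as the triple bond of carbon monoxide. What stays behind is an open chain. O9 remains on C5, and it changes role: ring oxygen of the ester on the left, ketone oxygen on the right. C5-O9 rises to a double bond, and C4-C5 drops to a single bond. C6-C4 rises to a double bond, and C6 with O7 now ends a ketene unit, with C4 and its hydrogen standing between the ketone carbon and the ketene carbon. C6-O7 is drawn double on both sides of the arrow. The benzene ring and its acetoxy group come through as drawn, with the benzene ring now on a ketone carbon.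

How high is the pass between the ring and the two fragments?

No structure was relaxed in a solvent: each number there rests on single points at the gas-phase geometries and is set against the gas phase; energies are electronic, at B3LYP-D3(BJ)/def2-SVP, the barrier counted from the minimum at the reactant end of the path; 0.5 kcal/mol or less counts as about the same.

The calculation gives the ring opening a barrier of 28.5 kcal/mol in the gas phase.

Acetonitrile raises the barrier by 3.5 kcal/mol in the conductor-like model and raises it by 4.7 kcal/mol in SMD.

Toluene raises the barrier by 1.9 kcal/mol in the conductor-like model and raises it by 3.0 kcal/mol in SMD.

In the conductor-like model the barrier comes out 1.6 kcal/mol higher in acetonitrile than in toluene.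

The charges are IAO charges.

The labelled atoms are the ring atoms C5, C4, C6, C10 and O9 and the carbonyl oxygens O7 and O3; at them O9-C10 and C10-C6 break, C5-O9 and C6-C4 rise to double bonds, C4-C5 drops to a single bond, and C10-O3 ends as a triple bond.

The labelled atoms bear about as much charge, whatever its sign, at the transition state as at the reactant end of the path.

Of every 100 steps computed alike whose labelled atoms bear about as much charge, signs aside, at the transition state, acetonitrile in the conductor-like model lowers the barrier in 46, leaves it about the same in 36 and raises it in 18: this step is one of the 18 with the higher barrier; in SMD acetonitrile raises this step's barrier.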